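`CC(C)(C)/[CH:7]=[CH:6]/C(=[OH+])[C:3](C)=[CH2:4]`

A tert-butyl group sits on C7 and a methyl group on C3 in the reaction `CC(C)(C)/[CH:7]=[CH:6]/C(=[OH+])[C:3](C)=[CH2:4]>>CC(C)(C)[C@H:7]1[CH2:4][C+:3](C)C(O)=[CH:6]1`. As drawn, from left to right, this step is a Nazarov cyclisation. The reactant `[CH2:4]=[C:3](C)C(=[OH+])/[CH:6]=[CH:7]/C(C)(C)C` is a cation, its positive charge drawn on the oxygen of a protonated carbonyl group. The carbonyl carbon carries two alkene arms. On one side stands C6, doubly bonded to C7; C6 bears one hydrogen, C7 bears one hydrogen and the tert-butyl group, and this double bond is drawn trans. On the other side stands C3, which bears the methyl group and is doubly bonded to C4, an unsubstituted methylene end. The five carbons C7, C6, the carbonyl carbon, C3 and C4 thus form an open chain, and C4 and C7 are its two ends. In the reactant these two ends share no bond. In the step, C4-C7 forms as the one new bond between carbon atoms. C4-C3 drops to a single bond, and C6-C7 drops to a single bond. Reactant and product are isomers, and no atom is lost or gained. The product `C[C+:3]1[CH2:4][C@H:7](C(C)(C)C)[CH:6]=C1O` is a five-membered carbocycle and is again a cation. In it, C7 is a stereocentre bearing hydrogen and the tert-butyl group, C4 is a ring methylene, and C3 carries the positive charge and the methyl group. The former carbonyl carbon now bears a hydroxyl group and is doubly bonded to C6. Electronic energies in the gas phase, barriers from the reactant at its lowest located minimum; both levels on geometries from B3LYP-D3(BJ)/def2-SVP. This step's barrier is 16.8 kcal/mol at M06-2X/def2-TZVP and 16.1 kcal/mol at ωB97M-V/def2-TZVP: it moves by -0.7 kcal/mol. In its class, 73 steps computed alike, the same change comes to -0.7 kcal/mol in the median and to between -1.6 kcal/mol and -0.3 kcal/mol in eight of ten: this step lies inside that span. Add the class's median to a barrier at M06-2X/def2-TZVP: in eight of ten or more of these steps the sum lay within 0.9 kcal/mol of the barrier at ωB97M-V/def2-TZVP; on a next step of the class allow for as much. On this step itself 16.8 kcal/mol with the median added gives 16.1 kcal/mol, 0.0 kcal/mol from the 16.1 kcal/mol at ωB97M-V/def2-TZVP: within that allowance; taken as it is, the barrier at M06-2X/def2-TZVP misses that at ωB97M-V/def2-TZVP by 0.7 kcal/mol; this step is one of the 73 steps counted.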